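`C[C:1]1=[CH:8][CH2:9][C:4](OC(F)(F)F)=[CH:10][CH2:5]1`

Notes to self on this step. Look at the drawing first: the ring is six-membered, with two methylene carbons, C9 and C5, carrying the named hydrogens, H9 on C9 and H5 on C5. C9 has C4 as a neighbour, and C4 bears the trifluoromethoxy group. C5 has C1 as a neighbour, and C1 bears the methyl group. So each substituent sits one atom away from a reacting carbon.

The whole step as drawn: `C[C:1]1=[CH:8][CH2:9][C:4](OC(F)(F)F)=[CH:10][CH2:5]1>>C[c:1]1[cH:8][cH:9][c:4](OC(F)(F)F)[cH:10][cH:5]1.[H][H]`

The step drawn here, read from left to right, is a loss of dihydrogen from a cyclohexa-1,4-diene to an arene. H9-H5 forms, while H9-C9 and C5-H5 break. Both substituents stay where they are. How high is the climb, and where does the step end?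

From the structures one would expect the bond count to cost energy, with two carbon-hydrogen bonds lost for one hydrogen-hydrogen bond. The forecaster reasoned that the new arene ring would pay that cost back almost exactly. It expected a reaction energy close to flat and marginally negative. The forecaster reasoned that the barrier would come from pushing H9 and H5 into bonding distance with both carbon-hydrogen bonds stretched. It reasoned that the gain from the new ring should arrive only late on the path. The forecaster judged that the methyl and trifluoromethoxy groups should change either energy very little.

Now the numbers. Convention for these notes: unless something else is named, an energy here is an electronic energy at ωB97M-V/def2-TZVP on geometries from B3LYP-D3(BJ)/def2-SVP in the gas phase, and a barrier is counted from the minimum at the reactant end of the path. The calculation puts the saddle point at a barrier of 53.2 kcal/mol in electronic energy above the minimum at the reactant end of the path at ωB97M-V/def2-TZVP//B3LYP-D3(BJ)/def2-SVP in the gas phase. On the height of the climb, the blind forecast of 44.0 kcal/mol for the barrier in electronic energy above the minimum at the reactant end of the path at ωB97M-V/def2-TZVP//B3LYP-D3(BJ)/def2-SVP in the gas phase lies 9.2 kcal/mol under the calculated value.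

Next, go through the kinds of energy, starting from that bare electronic value. Zero-point energy comes in first, giving a barrier of 48.6 kcal/mol in electronic energy with zero-point energy above the minimum at the reactant end of the path at ωB97M-V/def2-TZVP//B3LYP-D3(BJ)/def2-SVP in the gas phase. The enthalpy of activation is the enthalpy of the saddle point minus that of the reactant minimum, with zero-point and thermal terms included in both. Enthalpy stands at a barrier of 48.1 kcal/mol in enthalpy above the minimum at the reactant end of the path at ωB97M-V/def2-TZVP//B3LYP-D3(BJ)/def2-SVP in the gas phase. Free energy comes out as a barrier of 49.2 kcal/mol in free energy (harmonic, 1 atm) above the minimum at the reactant end of the path at ωB97M-V/def2-TZVP//B3LYP-D3(BJ)/def2-SVP in the gas phase. With the low modes treated after Grimme, the value is a barrier of 49.1 kcal/mol in free energy (low modes after Grimme, 1 atm) above the minimum at the reactant end of the path at ωB97M-V/def2-TZVP//B3LYP-D3(BJ)/def2-SVP in the gas phase. Switching the standard state gives a barrier of 49.2 kcal/mol in free energy (harmonic, 1 M) above the minimum at the reactant end of the path at ωB97M-V/def2-TZVP//B3LYP-D3(BJ)/def2-SVP in the gas phase. The same switch on the Grimme treatment gives a barrier of 49.1 kcal/mol in free energy (low modes after Grimme, 1 M) above the minimum at the reactant end of the path at ωB97M-V/def2-TZVP//B3LYP-D3(BJ)/def2-SVP in the gas phase.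

Now keep the geometries and swap the level. With the saddle point and the minima on both sides kept as optimised at B3LYP-D3(BJ)/def2-SVP, the barrier in electronic energy above the minimum at the reactant end of the path in the gas phase comes to 49.1 kcal/mol at B3LYP-D3(BJ)/def2-SVP, 54.3 kcal/mol at B3LYP/6-31G(d), 54.3 kcal/mol at M06-2X/def2-TZVP, 49.5 kcal/mol at PBE0-D3(BJ)/def2-TZVP and 53.2 kcal/mol at ωB97M-V/def2-TZVP. Going through them in turn, set against B3LYP-D3(BJ)/def2-SVP, B3LYP/6-31G(d)//B3LYP-D3(BJ)/def2-SVP raises the barrier, counted from the minimum at the reactant end of the path, by 5.2 kcal/mol, both in electronic energy in the gas phase. Next, set against B3LYP-D3(BJ)/def2-SVP, M06-2X/def2-TZVP//B3LYP-D3(BJ)/def2-SVP raises the barrier, counted from the minimum at the reactant end of the path, by 5.2 kcal/mol, both in electronic energy in the gas phase. Finally, set against B3LYP-D3(BJ)/def2-SVP, PBE0-D3(BJ)/def2-TZVP//B3LYP-D3(BJ)/def2-SVP moves the barrier, counted from the minimum at the reactant end of the path, by 0.4 kcal/mol, which counts as about the same, both in electronic energy in the gas phase.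

That leaves where the step leads. The path ends with a reaction energy in electronic energy between the minima at the two ends of the path at ωB97M-V/def2-TZVP//B3LYP-D3(BJ)/def2-SVP in the gas phase that comes to 3.6 kcal/mol. Beside it stands a reaction energy in electronic energy between the minima at the two ends of the path at B3LYP-D3(BJ)/def2-SVP in the gas phase that comes to 0.5 kcal/mol. The blind forecast of -1.0 kcal/mol for the reaction energy in electronic energy between the minima at the two ends of the path at ωB97M-V/def2-TZVP//B3LYP-D3(BJ)/def2-SVP in the gas phase lies 4.6 kcal/mol under the calculated value.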